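`[cH:5]1[cH:10][n:2][n:6][cH:11][n:9]1.CC(C)[C:7](C)=[CH2:4]`

Two bonds have to be made, C10-C4 and C11-C7, and none of the bonds drawn in the reactants is lost outright. The rest of the change is one of bond order. The six-membered ring of `[cH:5]1[cH:10][n:2][n:6][cH:11][n:9]1` holds C10 and C11 across from each other, joined on one side through N2 and N6 and on the other through C5 and N9. In `[CH2:4]=[C:7](C)C(C)C`, C4 is the methylene end, and C7 carries a methyl and an isopropyl group. C4 joins C10 and C7 joins C11, so C4-C7 drops to a single bond. N2-N6 rises to a double bond, and so does C5-N9. C10-N2, N6-C11, C5-C10 and C11-N9 each drop to a single bond. The product, `CC(C)[C@:7]1(C)[CH2:4][C@H:10]2[CH:5]=[N:9][C@@H:11]1[N:6]=[N:2]2`, is a bridged bicycle with three links between C10 and C11.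

The saddle point of this step and the minima on both sides were optimised at B3LYP-D3(BJ)/def2-SVP in gas phase. Every other level here is a single point on those geometries. How high is the barrier, what reaction energy goes with it, and what does each level give for the two?

In what follows, energies are given in electronic energy at B3LYP-D3(BJ)/def2-SVP in the gas phase, unless something else is named, and a barrier is counted from the separated molecules. The optimised structures yield a barrier of 18.2 kcal/mol in electronic energy above the separated molecules at B3LYP-D3(BJ)/def2-SVP in the gas phase. With it comes a reaction energy of -13.1 kcal/mol in electronic energy between the separate, relaxed molecules of the two sides at B3LYP-D3(BJ)/def2-SVP in the gas phase.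

What does the dispersion term contribute to this barrier? Here, at B3LYP-D3(BJ)/def2-SVP, in electronic energy, the D3(BJ) dispersion term lowers the barrier, counted from the separated molecules, by 11.3 kcal/mol. The single point that drops this term gives a barrier of 29.5 kcal/mol in electronic energy above the separated molecules at B3LYP/def2-SVP//B3LYP-D3(BJ)/def2-SVP in the gas phase. Its companion is a reaction energy of -2.2 kcal/mol in electronic energy between the separate, relaxed molecules of the two sides at B3LYP/def2-SVP//B3LYP-D3(BJ)/def2-SVP in the gas phase.

Now a change of basis set. The calculation arrives at a barrier of 29.2 kcal/mol in electronic energy above the separated molecules at B3LYP/6-31G(d)//B3LYP-D3(BJ)/def2-SVP in the gas phase. Beside it stands a reaction energy of -3.0 kcal/mol in electronic energy between the separate, relaxed molecules of the two sides at B3LYP/6-31G(d)//B3LYP-D3(BJ)/def2-SVP in the gas phase. Against the geometry's own level, going from B3LYP-D3(BJ)/def2-SVP to B3LYP/6-31G(d)//B3LYP-D3(BJ)/def2-SVP, in electronic energy in the gas phase, raises the barrier, counted from the separated molecules, by 11.0 kcal/mol.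

The next single point changes the method and keeps the basis set of the optimisation. It comes to a barrier of 14.5 kcal/mol in electronic energy above the separated molecules at PBE0-D3(BJ)/def2-SVP//B3LYP-D3(BJ)/def2-SVP in the gas phase, and the two sides stand at a reaction energy of -22.7 kcal/mol in electronic energy between the separate, relaxed molecules of the two sides at PBE0-D3(BJ)/def2-SVP//B3LYP-D3(BJ)/def2-SVP in the gas phase. For the shift, going from B3LYP-D3(BJ)/def2-SVP to PBE0-D3(BJ)/def2-SVP//B3LYP-D3(BJ)/def2-SVP, in electronic energy in the gas phase, lowers the barrier, counted from the separated molecules, by 3.6 kcal/mol.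

Two single points remain, and they share a basis set. One yields a barrier of 25.0 kcal/mol in electronic energy above the separated molecules at ωB97X-D/def2-TZVP//B3LYP-D3(BJ)/def2-SVP in the gas phase. It pairs this with a reaction energy of -13.9 kcal/mol in electronic energy between the separate, relaxed molecules of the two sides at ωB97X-D/def2-TZVP//B3LYP-D3(BJ)/def2-SVP in the gas phase. Here, going from B3LYP-D3(BJ)/def2-SVP to ωB97X-D/def2-TZVP//B3LYP-D3(BJ)/def2-SVP, in electronic energy in the gas phase, raises the barrier, counted from the separated molecules, by 6.9 kcal/mol.

The other yields a barrier of 22.6 kcal/mol in electronic energy above the separated molecules at ωB97M-V/def2-TZVP//B3LYP-D3(BJ)/def2-SVP in the gas phase. It pairs this with a reaction energy of -17.1 kcal/mol in electronic energy between the separate, relaxed molecules of the two sides at ωB97M-V/def2-TZVP//B3LYP-D3(BJ)/def2-SVP in the gas phase. Finally, going from B3LYP-D3(BJ)/def2-SVP to ωB97M-V/def2-TZVP//B3LYP-D3(BJ)/def2-SVP, in electronic energy in the gas phase, raises the barrier, counted from the separated molecules, by 4.5 kcal/mol.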